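Which bonds change when propanol meets its partner in this step, and how high is the barrier?

Begin with the reaction as drawn, and with the groups that sit on or next to its reacting atoms: `C[CH2:3][CH2:7][OH:9].N/[N:6]=[CH:4]\O>>[O:9]=[CH2:7].C[CH2:3][CH:4](O)[NH:6]N`. The steps of its class are taken from two public data sets and computed anew: those in which the same pattern of bonds between the same elements forms, breaks and changes in order.

The alcohol `C[CH2:3][CH2:7][OH:9]` is propanol. Its oxygen O9 carries the hydrogen H9 and is bonded to the methylene carbon C7. C7 is bonded to another methylene carbon, C3, and C3 carries the methyl group at the end of the chain. The reacting atoms of this molecule are therefore the chain C3, C7, O9 and H9, and the methyl group lies outside them.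

The partner `N/[N:6]=[CH:4]\O` is a small open chain with one double bond, between C4 and N6. C4 carries a hydroxyl group and one hydrogen, and N6 carries an amino group. As drawn, the hydroxyl group stays on C4 and the amino group stays on N6 through the whole step.

Now the changes. Two bonds form, C3-C4 and H9-N6. Two bonds break, C7-C3 and O9-H9. C3 thus changes partner from C7 to C4, and H9 changes partner from O9 to N6. C7-O9 rises to a double bond, and C4-N6 drops to a single bond. At the saddle point the reacting atoms C3, C4, N6, H9, O9 and C7 form a ring of six atoms.

C7 and O9 end up as formaldehyde, `[CH2:7]=[O:9]`. The other product, `C[CH2:3][CH:4](O)[NH:6]N`, has an ethyl group on C4 through the new bond to C3, and N6 now bears the former H9 beside its amino group.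

Counted from the separated molecules: electronic energies, gas phase, geometries from B3LYP-D3(BJ)/def2-SVP throughout. This step's barrier reads 77.5 kcal/mol at M06-2X/def2-TZVP and 77.8 kcal/mol at ωB97M-V/def2-TZVP, a move by +0.3 kcal/mol. The 130 steps of its class computed alike show +0.6 kcal/mol in the median for that change, eight of ten between -0.6 kcal/mol and +1.4 kcal/mol: this step lies inside that span. In eight of ten or more of these steps the class's median, added to the barrier at M06-2X/def2-TZVP, gave the barrier at ωB97M-V/def2-TZVP to within 1.2 kcal/mol: on a next step of the class computed alike allow for that much. For this step too the sum came within the allowance: 78.1 kcal/mol, 0.3 kcal/mol from its barrier at ωB97M-V/def2-TZVP; with nothing added the two barriers lie 0.3 kcal/mol apart; this step is one of the 130 steps counted.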